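In `CC(=O)[C:1]([C:8](C)=[CH2:2])=[N+:6]=[N-:7]>>CC(=O)[C:1]1=[C:8](C)[CH2:2][N:7]=[N:6]1`, the diazo carbon C1 bears an acetyl group and is joined to C8. C8 carries a methyl group and is double-bonded to C2, a methylene end that holds two hydrogens. C1 is also double-bonded to N6, and N6 to the terminal N7, with a formal positive charge on N6 and a formal negative charge on N7. As drawn, from left to right, this step is a 1,5-electrocyclisation of a vinyldiazo compound to a 3H-pyrazole.

The reacting atoms make up an open chain of five, C2, C8, C1, N6 and N7, in which the alkene unit and the diazo unit are linked by the single bond C8-C1. The ends of this chain, C2 and N7, are unbonded in the reactant. The interior atoms C8 and C1 carry the two substituents, and neither holds a hydrogen. The one bond drawn as new is C2-N7, which joins the two ends. C2-C8 and C1-N6 each drop to a single bond, and C8-C1 rises to a double bond. N6-N7 is drawn as a double bond on both sides. No bond is drawn as broken, and the methyl group and the acetyl group pass through the step with their own bonds as drawn unchanged. The product, free of formal charges, has a new five-membered ring of three carbons and two nitrogens, with C2 as its one saturated carbon, the methyl group on C8 and the acetyl group on C1.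

Both barriers are electronic energies in the gas phase, counted from the reactant at its lowest located minimum, on geometries from B3LYP-D3(BJ)/def2-SVP. 25.2 kcal/mol at B3LYP-D3(BJ)/def2-SVP, 25.5 kcal/mol at B3LYP-D3(BJ)/def2-TZVP: this step's barrier moves by +0.3 kcal/mol between the two. Over 61 steps of the class, computed alike, that change has a median of 0.0 kcal/mol; its middle eight tenths run from -0.6 kcal/mol to +0.3 kcal/mol: this step lies at the upper edge of that span. A small median move, 0.0 kcal/mol: what counts on a next step of this class computed alike is the allowance, 0.6 kcal/mol around the barrier at B3LYP-D3(BJ)/def2-SVP with the median added: it held in eight of ten or more of these steps. On this step itself 25.2 kcal/mol with the median added gives 25.2 kcal/mol, 0.3 kcal/mol from the 25.5 kcal/mol at B3LYP-D3(BJ)/def2-TZVP: within that allowance; without the median added the miss is 0.3 kcal/mol; this step is one of the 61 steps counted.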